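`C[C:2]([CH3:4])=[C:9](C)/[CH:8]=[N:6]/c1ccco1`

You need two bonds here, H4-N6 and H4-C4; find both in the reaction as drawn: `C[C:2]([CH3:4])=[C:9](C)/[CH:8]=[N:6]/c1ccco1>>C[C:2](=[CH2:4])/[C:9](C)=[CH:8]\[NH:6]c1ccco1`. The step drawn here, read from left to right, is a [1,5] sigmatropic shift of hydrogen from a methyl group, cis to the imine carbon and facing the lone pair of nitrogen, to the nitrogen of a 1-azadiene, giving a dienamine. Which of the two is new? H4-N6 forms on the product side and H4-C4 breaks: H4 passes from C4 to N6. What do you start from? The reactant is an imine with a double bond between C8 and N6; C8 is joined to C9, and C9 carries a double bond to C2. What sits on those atoms? C8 bears one hydrogen, C9 a methyl group and C2 two carbons besides C9: a methyl group and C4, the methyl carbon that holds H4. N6 bears a furan ring, attached through the ring carbon beside the oxygen. And what do you end with? The product is a dienamine in which N6 holds the former H4, the furan ring and C8, each by a single bond. C4 keeps two hydrogens and is a methylene end. Which bonds take up the change? C4-C2 rises to a double bond, and C9-C8 rises to a double bond. C2-C9 drops to a single bond, and C8-N6 drops to a single bond. Electronic energies in the gas phase are used throughout; a reaction energy is the difference between the reactant and the product, each at its lowest located minimum; one set of geometries, optimised at B3LYP-D3(BJ)/def2-SVP, serves both levels. At M06-2X/def2-TZVP this step's reaction energy is 6.6 kcal/mol; at ωB97M-V/def2-TZVP it is 6.8 kcal/mol: the reaction energy shifts by +0.2 kcal/mol. For this class (193 counted steps), the median shift is +1.1 kcal/mol and eight of ten fall between +0.6 kcal/mol and +1.5 kcal/mol; this step, one of those counted, lies under that span. With a further step of this class in hand, add 1.1 kcal/mol to its reaction energy at M06-2X/def2-TZVP to estimate the one at ωB97M-V/def2-TZVP, give or take 0.5 kcal/mol, as far as that span reaches from the median; the margin tells how well the one level can stand in for the other in this class, not how accurate either is. This step by the rule: 6.6 kcal/mol plus 1.1 kcal/mol comes to 7.7 kcal/mol; the value computed at ωB97M-V/def2-TZVP is 6.8 kcal/mol; the two values lie 0.9 kcal/mol apart, outside the margin; the rule aside, only 0.2 kcal/mol separates the value at M06-2X/def2-TZVP from the value at ωB97M-V/def2-TZVP: the estimate lies further off than that.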